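`[CoH:4]<-1(<-[C-]#[O+])(<-[C-:3]#[O+])(<-[C-]#[O+])<-[CH2:2]=[CH:5]1c1c(-c2ccc(cc2)OC)c(no1)-c1ccc(cc1)OC`

The organic partner is an alkene, a vinyl group carried by an isoxazole ring, and it sits side-on on Co4 through C2 and C5. You asked what becomes of it there, and here is the step: `[CoH:4]<-1(<-[C-]#[O+])(<-[C-:3]#[O+])(<-[C-]#[O+])<-[CH2:2]=[CH:5]1c1c(-c2ccc(cc2)OC)c(no1)-c1ccc(cc1)OC>>[Co:4](<-[C-]#[O+])([CH2:2][CH2:5]c1c(c(-c2ccc(OC)cc2)no1)-c1ccc(OC)cc1)(<-[C-]#[O+])<-[C-:3]#[O+]`. The step is an insertion of an alkene into a cobalt-hydrogen bond that gives the linear alkyl. The alkene shares the metal with H4, and the isoxazole ring bears methoxyphenyl groups on its remaining carbons. At the start Co4 holds three carbon monoxide ligands. Keep one note in mind before we go on. The coordinates and energies were obtained with a neural network potential, OrbMol v2; OrbMol v2 approximates ωB97M-V/def2-TZVPD, and a small network trained at this level on similar steps corrected energies and geometries alike. The atoms to watch are H4, C2, C5 and Co4, with C3, the carbon of one carbon monoxide ligand, as a marker on the metal.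

Which alkene carbon takes H4? C5-H4 forms, and Co4-H4 and Co4-C5 pass into an agostic contact. The drawing leaves several things open. In which spin state does the metal sit? All three points were calculated with paired spins, as a singlet. Which ligand stands across from H4, and does it stay there? On Co4, C3 starts opposite H4, and at the end it stands beside H4. Does the alkene begin lined up with the bond it enters? The alkene starts turned across the bond from Co4 to H4 and has not fully lined up at the transition state. Does the finished alkyl hold on to the metal through C2 alone? It is not drawn, but at the end H4 and C5 are still held by Co4, an agostic contact. Was any other ligand arrangement or reactive group of the molecule tried? One arrangement of the ligands was computed, and no other reactive group of the molecule was tried.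

Now for the shape at the three points, taking the travelling hydrogen first. Co4-H4 measures 1.50 Å at the top of the barrier, against 1.47 Å in the starting form and 1.76 Å in the final form. C5-H4 moves from 1.58 Å at the top of the barrier to 1.17 Å in the final form. Next come the alkene carbons and their hold on the metal. Co4-C5 goes from 2.08 Å in the starting form to 2.09 Å at the top of the barrier and to 2.23 Å in the final form. Co4-C2 runs from 2.03 Å at the top of the barrier to 1.95 Å in the final form. In the starting form C5-C2 is 1.40 Å, at the top of the barrier 1.42 Å, in the final form 1.51 Å. Then look at the marker ligand and the angle at the metal. In the starting form Co4-C3 is 1.85 Å, at the top of the barrier 1.79 Å, in the final form 1.79 Å. At the top of the barrier the angle C2-Co4-H4 comes to 84°.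

Last, we turn to the energies. Numbers mean gas-phase electronic energy, counted from the first minimum. The path climbs to a saddle point 12.1 kcal/mol above the start. One starting conformer lies behind the barrier. The final form faces a barrier of 7.3 kcal/mol for the way back. The step ends 4.8 kcal/mol above its start. Zero-point energy is left out of the electronic energies, and a hydrogen moves in this step. Take this step by itself. The earlier and later steps of the cycle were not calculated. The calculation did not choose which carbon ends on cobalt; the drawing set it.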